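On seeing the two structures, the forecaster thought of a cycloaddition in which both new bonds would close in the same step. The forecaster pictured the six-membered lactone ring as a four-carbon unit, and it reasoned that the alkyne would supply the other two carbons. The forecaster judged the ring to be electron-poor because the lactone carbonyl should pull electron density out of it. The forecaster mistook the ring carbon next to that carbonyl for the end that takes up electrons most readily, which in this ring is the other end of the four-carbon unit, next to the ring oxygen. The forecaster argued that the methoxy group should push density through the triple bond, so that the methyl-bearing alkyne carbon would be the nucleophilic end. The contact between this alkyne carbon and the ring carbon next to the carbonyl was therefore expected to be the closer one at the saddle point, whereas the other contact was expected to stay longer. On the barrier, the forecaster reasoned that the ring would have to give up part of its stabilisation and that an alkyne should overlap poorly. It thought that the pairing of a donor-substituted alkyne with such a ring would ease this only in part, and that the methyl groups should add a further cost. With one contact short and the other long, the forecaster concluded that the transition state would be central.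

The atoms can now be named. In the labelling used here, partner A is `C[c:7]1[cH:5][cH:6]c(=O)o[cH:4]1`, which bears C4, C5, C6 and C7, and partner B is `C[C:1]#[C:3]OC`, which bears C1 and C3. As drawn, C4 is the ring carbon bonded to the ring oxygen and C6 is the ring carbon bonded to the carbonyl carbon. C7 carries the ring methyl group and lies between C4 and C5. On the alkyne, C3 carries the methoxy group and C1 the methyl group. The product `CO[C:3]1=[C:1](C)[C@@H:6]2[CH:5]=[C:7](C)[C@H:4]1OC2=O` shows C6-C1 and C4-C3 as new bonds. It keeps the lactone group as a bridge between C6 and C4.

The geometry of the saddle point comes before any energy. For the contact at the carbonyl side of the ring, the optimised structure has a C6-C1 distance of 2.68 Å at the transition state. The forecast of 2.12 Å for C6-C1 is 0.56 Å shorter than the calculated value. The contact at the oxygen side of the ring is the second one to look at, and there the calculation finds a C4-C3 distance of 1.96 Å. On this distance, the forecast of 2.50 Å for C4-C3 is 0.54 Å longer than the calculated value. At the far end of the path both contacts are ordinary single bonds, with a C6-C1 distance of 1.54 Å at the product end of the path and a C4-C3 distance of 1.52 Å.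

How high does the saddle point stand? A convention is needed for that: the level is M06-2X/def2-TZVP//B3LYP-D3(BJ)/def2-SVP in the gas phase and the energies are given in electronic energy, unless something else is named; a barrier is counted from the complex of the two partners. The climb from there is a barrier in electronic energy above the complex of the two partners at M06-2X/def2-TZVP//B3LYP-D3(BJ)/def2-SVP in the gas phase that comes to 28.6 kcal/mol. As to this height, the blind forecast of 24.0 kcal/mol for the barrier in electronic energy above the complex of the two partners at M06-2X/def2-TZVP//B3LYP-D3(BJ)/def2-SVP in the gas phase lies 4.6 kcal/mol under the calculated value. The step as a whole has a reaction energy of -35.5 kcal/mol in electronic energy between the minima at the two ends of the path at M06-2X/def2-TZVP//B3LYP-D3(BJ)/def2-SVP in the gas phase.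

What remains is how far the bonding has changed at the saddle point. A word on the terms: by bond order is meant the Wiberg bond order in the IAO basis, by charge the IAO charge, at B3LYP-D3(BJ)/def2-SVP. For the two forming bonds taken singly, C6-C1 has made 20% of its change in bond order at the transition state, and C4-C3 has made 45% of its change in bond order. The alkyne bond keeps a bond order of 2.26 for C1-C3. Within the ring the computed values are a bond order of 1.48 for C6-C5, a bond order of 1.39 for C5-C7 and a bond order of 1.29 for C7-C4. In the mean, on average the two forming bonds stand at 32% of their change in bond order. Concerning the place of the saddle point along the path, the blind forecast that the transition state would be central does not hold: the transition state is early.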